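`COC(=O)[N-:7][N+:5](C)=[CH2:8].C[Se][CH:3]=[CH2:1]>>COC(=O)[N:7]1[N:5](C)[CH2:8][CH2:1][C@H:3]1[Se]C`

`COC(=O)[N-:7][N+:5](C)=[CH2:8].C[CH:3]=[CH2:1]>>COC(=O)[N:7]1[N:5](C)[CH2:8][CH2:1][C@H:3]1C`

Taken from left to right as drawn, the one reaction is a 1,3-dipolar cycloaddition of an azomethine imine to an alkene and so is the other.

Both members have the same left-hand partner, `[CH2:8]=[N+:5](C)[N-:7]C(=O)OC`: N5 bears a methyl group and a formal positive charge and is double-bonded to the methylene carbon C8, while N7, with a formal negative charge, bears the methoxycarbonyl group. The second molecule on the left-hand side is an alkene with a terminal methylene carbon C1 double-bonded to C3: `[CH2:1]=[CH:3][Se]C` in the methylseleno member, `[CH2:1]=[CH:3]C` in the methyl member. On the right-hand side stands one molecule, `COC(=O)[N:7]1[C@H:3]([Se]C)[CH2:1][CH2:8][N:5]1C` in the methylseleno member and `COC(=O)[N:7]1[C@H:3](C)[CH2:1][CH2:8][N:5]1C` in the methyl member, with a five-membered ring of three carbon atoms and two nitrogen atoms. In both members the C8-C1 bond forms and the N7-C3 bond forms; C8-N5 drops to a single bond, C1-C3 drops to a single bond, and the formal charges on N5 and N7 are gone. The one group that is changed stands on C3: the methylseleno group in the methylseleno member, the methyl group in the methyl member. On the left-hand side C3 is an alkene carbon; on the right-hand side it is the ring carbon bonded to N7 and C1. Each side has the group directly on an atom whose bonds change.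

Neither the level nor the medium changes: each number is a reaction energy at B3LYP-D3(BJ)/def2-SVP in the gas phase; the four numbers rest on the structures optimised at B3LYP-D3(BJ)/def2-SVP, on which the harmonic frequencies are computed at the same level; a reaction energy is, for both members, the difference between the separate, relaxed molecules of the two sides, left-hand side subtracted from right-hand side; a difference of 1.0 kcal/mol or less is too close to call; above that, the lower reaction energy is the more negative or less positive one; the conditions behind a free energy are an ideal gas at 1 atm for each molecule, and 298.15 K; a product that is one molecule has less free motion than the two reactants had, and only the free energy counts that loss of entropy. For the reaction energy in electronic energy the calculation returns -52.3 kcal/mol for the methylseleno member and -50.9 kcal/mol for the methyl member; the two differ by 1.4 kcal/mol, with the methylseleno member the lower. In free energy the reaction energy of the methylseleno member is -34.2 kcal/mol and that of the methyl member -32.6 kcal/mol; the difference comes to 1.6 kcal/mol, and the lower value belongs to the methylseleno member. The difference, the methyl member's reaction energy less the methylseleno member's, is itself a reaction energy: that of a formal exchange, the methyl member's reaction run forwards and the methylseleno member's run backwards. On going from electronic energy to free energy the reaction energy of the methylseleno member shifts by +18.1 kcal/mol, the one of the methyl member by +18.3 kcal/mol; that takes the difference from +1.4 kcal/mol to +1.6 kcal/mol: a change of 0.2 kcal/mol. For 113 pairs from 146 reactions of the class, by size, reaction energies shift by 18.5 kcal/mol in the median and differences change by 0.6 kcal/mol; eight in ten differences change by no more than 1.0 kcal/mol; a lower member can be named in electronic energy in 82 pairs: in free energy the same member is lower in 72, the other in none, and the call is too close in 10; this pair is part of that count. For a pair of the class that was not counted, the difference in electronic energy is kept as the estimate in free energy, with 1.0 kcal/mol either way covering eight cases out of ten; the ranking is kept in 72 of 82 ranked pairs; for a single reaction energy the median shift is 18.5 kcal/mol, two times the difference's 0.6 kcal/mol or more; the 1.0 kcal/mol reflects how the differences scatter, not how accurate the harmonic treatment is. For this pair the rule is off by 0.2 kcal/mol, a miss within the 1.0 kcal/mol that covers eight pairs in ten; the methylseleno member stays the lower member, in electronic energy and in free energy.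

How often such an estimate holds was counted on some computed cases of the class; for further cases it may hold less often.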